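What happens between these two molecules, and how high is the barrier?

Read the groups off the drawing, from left to right: `[CH3:1][OH:8].COC(=O)c1ccc([C:4](C(F)F)=[O:6])cc1>>[CH2:1]=[O:8].COC(=O)c1ccc([C@H:4](C(F)F)[OH:6])cc1`. As drawn, from left to right, this step is an uncatalysed transfer of two hydrogens from an alcohol to a carbonyl group.

The alcohol, `[CH3:1][OH:8]`, has one carbon, C1, and one oxygen, O8, joined by a single bond. C1 carries three hydrogens. Of these, H1 is the one that moves, and the other two stay on C1 on both sides of the arrow. O8 carries H8 and has no other neighbour beyond C1.

The partner, `COC(=O)c1ccc([C:4](=[O:6])C(F)F)cc1`, is a ketone. Its carbonyl carbon is C4, double-bonded to O6. C4 has two further neighbours. One is a difluoromethyl group, whose carbon bears two fluorines and one hydrogen. The other is a benzene ring, and the ring position opposite C4 carries a methyl ester group. None of the atoms in these groups is labelled, and none of their bonds changes. O6 has no neighbour beyond C4. No atom on either side of the arrow carries a formal charge.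

Now the bonds. Two bonds break, both in the alcohol: H1-C1 and O8-H8. Two bonds form, both to the ketone's reacting atoms: H1-C4 and H8-O6. C1-O8 rises to a double bond. C4-O6 drops to a single bond. H1 ends on a carbon, as it began, and H8 ends on an oxygen, as it began.

The alcohol's side of the arrow ends as `C=O`. The ketone's side ends as `COC(=O)c1ccc([C@@H:4]([OH:6])C(F)F)cc1`, and what is new there is a hydrogen on C4 and a hydroxyl group at O6. C4 now bears four different groups and is drawn with one defined configuration.

In this class two molecules meet at the saddle point; level, geometries and harmonic frequencies: B3LYP-D3(BJ)/def2-SVP; ideal gases, 298.15 K, 1 atm each; barriers count from the separated molecules. The Gibbs free energy of activation is the electronic barrier plus the changes in zero-point energy and thermal enthalpy, plus the entropy term, which is minus the temperature times the change in entropy. 21.5 kcal/mol in electronic energy, 30.4 kcal/mol in free energy: a correction of +8.9 kcal/mol. Two molecules become one unit at the saddle point, so free motion turns into vibration: the entropy term alone comes to +12.9 kcal/mol. In the 91 reactions counted for this class the median correction is +9.7 kcal/mol, four in five from +8.9 kcal/mol to +10.4 kcal/mol; here it lies at the lower end of that range. What to try on a further reaction of the class: add 9.7 kcal/mol, allow a margin of 0.8 kcal/mol; at least four cases in five stayed inside that. Here: 31.2 kcal/mol by the sum, 30.4 kcal/mol by the calculation: 0.8 kcal/mol apart, inside the margin.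

How often such an estimate holds was counted on some computed cases of the class; for further cases it may hold less often.

B3LYP-D3(BJ)/def2-SVP puts this step's electronic barrier too low: on the same geometries ωB97M-V/def2-TZVP gives 30.6 kcal/mol.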